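`Fc1cccc([C@:5]23O[C@H:2]([CH:7]=[CH:1]2)[C:8](C(F)(F)F)=[C:4]3C(F)(F)F)c1`

As drawn, a trifluoromethyl group stands on each of C4 and C8, a meta-fluorophenyl group on C5, and a hydrogen on C2: `Fc1cccc([C@:5]23O[C@H:2]([CH:7]=[CH:1]2)[C:8](C(F)(F)F)=[C:4]3C(F)(F)F)c1>>Fc1cccc(-[c:5]2o[cH:2][cH:7][cH:1]2)c1.FC(F)(F)[C:8]#[C:4]C(F)(F)F`. As drawn, from left to right, this step is a retro-Diels-Alder loss of an alkyne from a 7-oxanorbornadiene to a furan. The six carbons C5, C1, C7, C2, C8 and C4 make up a six-membered ring of the reactant, and the oxygen bridges C5 and C2 across it. C5 bears no hydrogen: its four bonds go to the aryl ring, the oxygen, C1 and C4. C2 is bonded to its hydrogen, the oxygen, C7 and C8. Two links of two carbons run between these bridgeheads. One is C1 and C7, joined by a double bond, each with one hydrogen. The other is C4 and C8, also joined by a double bond, each with its trifluoromethyl group. Two bonds break, C5-C4 at the carbon that bears the aryl ring and C2-C8 at the carbon that bears the hydrogen. No bond forms between atoms that were unbonded in the reactant. C8-C4 rises to a triple bond, C5-C1 and C7-C2 each rise to a double bond, and C1-C7 drops to a single bond. The new molecules are a furan, whose ring holds the oxygen, C5, C1, C7 and C2 with the meta-fluorophenyl group on C5, and an alkyne with a trifluoromethyl group on each of C8 and C4. Gas phase, electronic energies, barriers from the reactant at its lowest located minimum; the geometries come from B3LYP-D3(BJ)/def2-SVP. This step's barrier is 28.0 kcal/mol at B3LYP/def2-SVP and 28.6 kcal/mol at B3LYP-D3(BJ)/def2-SVP: it moves by +0.6 kcal/mol. For that change the class's median is -0.1 kcal/mol over 153 steps computed alike; eight of ten lie between -0.5 kcal/mol and +0.7 kcal/mol; this step lies inside that span. The class's median move, -0.1 kcal/mol, is small: what counts on a next step of this class computed alike is the allowance: the barrier at B3LYP/def2-SVP with the median added came within 0.8 kcal/mol of the barrier at B3LYP-D3(BJ)/def2-SVP in eight of ten or more of these steps. Tried on this step: 27.9 kcal/mol expected, 28.6 kcal/mol found at B3LYP-D3(BJ)/def2-SVP: off by 0.7 kcal/mol, inside the allowance. On the same geometries the more reliable ωB97M-V/def2-TZVP gives this step a barrier of 35.7 kcal/mol.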